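A: Two bonds have to break in `COC(=O)O[C:4]1=[CH:9][C@H:8](C)[O:3][C:6](=O)[CH2:1]1>>COC(=O)O[C:4](/[CH:9]=[CH:8]\C)=[CH2:1].O=[C:6]=[O:3]`: C1-C6 and C8-O3.

B: And the other bonds of the ring?

A: C1-C4 rises to a double bond, C9-C8 rises to a double bond, and C4-C9 drops to a single bond. O3-C6 rises to a double bond as well, and C6 leaves with O3 and its carbonyl oxygen as carbon dioxide. The methyl group stays on C8, the methoxycarbonyloxy group on C4.

B: Name the step.

A: The step drawn here, read from left to right, is a retro-hetero-Diels-Alder loss of carbon dioxide from a 3,6-dihydro-2-pyranone to a diene.

B: How high is its saddle point, then? And which number do we mean by the barrier: which kind of energy, counted from where?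

A: Let us fix the terms. Unless something else is named, an energy here is an electronic energy at ωB97M-V/def2-TZVP on geometries from B3LYP-D3(BJ)/def2-SVP in the gas phase, and a barrier is counted from the reactant at its lowest located minimum. On that footing the step has a barrier in electronic energy above the reactant at its lowest located minimum at ωB97M-V/def2-TZVP//B3LYP-D3(BJ)/def2-SVP in the gas phase that comes to 47.3 kcal/mol.

B: Now add the zero-point energy to the saddle point and to the reactant. What is left?

A: The step then shows a barrier in electronic energy with zero-point energy above the reactant at its lowest located minimum at ωB97M-V/def2-TZVP//B3LYP-D3(BJ)/def2-SVP in the gas phase that comes to 44.7 kcal/mol.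

B: And the enthalpy?

A: There the calculation has a barrier in enthalpy above the reactant at its lowest located minimum at ωB97M-V/def2-TZVP//B3LYP-D3(BJ)/def2-SVP in the gas phase that comes to 44.9 kcal/mol.

B: Free energy next, with every vibration harmonic.

A: With harmonic vibrations the step has a barrier in free energy (harmonic, 1 atm) above the reactant at its lowest located minimum at ωB97M-V/def2-TZVP//B3LYP-D3(BJ)/def2-SVP in the gas phase that comes to 45.0 kcal/mol.

B: What about the low modes? Say first what the treatment is.

A: In the treatment after Grimme, each vibration's entropy lies between that of a harmonic oscillator and that of a free rotor, the softer the vibration the closer to the rotor, while zero-point energy and enthalpy stay harmonic.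

B: And the barrier with it?

A: With those low modes the step has a barrier in free energy (low modes after Grimme, 1 atm) above the reactant at its lowest located minimum at ωB97M-V/def2-TZVP//B3LYP-D3(BJ)/def2-SVP in the gas phase that comes to 44.7 kcal/mol.

B: One more switch: the standard state.

A: The harmonic treatment then gives a barrier in free energy (harmonic, 1 M) above the reactant at its lowest located minimum at ωB97M-V/def2-TZVP//B3LYP-D3(BJ)/def2-SVP in the gas phase that comes to 45.0 kcal/mol. The treatment after Grimme gives a barrier in free energy (low modes after Grimme, 1 M) above the reactant at its lowest located minimum at ωB97M-V/def2-TZVP//B3LYP-D3(BJ)/def2-SVP in the gas phase that comes to 44.7 kcal/mol.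

B: From where are all of these counted? One molecule enters the step, so no complex of two partners comes into the count.

A: All of them count from the zero fixed at the outset. The path also has a minimum of its own at the reactant end, and from there the step shows a barrier in electronic energy above the minimum at the reactant end of the path at ωB97M-V/def2-TZVP//B3LYP-D3(BJ)/def2-SVP in the gas phase that comes to 47.3 kcal/mol.

B: Where does the step lead?

A: The calculation finds a reaction energy in electronic energy between the minima at the two ends of the path at ωB97M-V/def2-TZVP//B3LYP-D3(BJ)/def2-SVP in the gas phase that comes to 3.4 kcal/mol. It also finds a reaction energy in electronic energy between the minima at the two ends of the path at B3LYP-D3(BJ)/def2-SVP in the gas phase that comes to 1.6 kcal/mol.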